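`CC(=O)[N-:8][N+:5](C)=[CH2:9].C/[CH:7]=[CH:4]/[N+](=O)[O-]>>CC(=O)[N:8]1[N:5](C)[CH2:9][C@H:7](C)[C@H:4]1[N+](=O)[O-]`

`CC(=O)[N-:8][N+:5](C)=[CH2:9].C/[CH:7]=[CH:4]/C=O>>CC(=O)[N:8]1[N:5](C)[CH2:9][C@H:7](C)[C@H:4]1C=O`

The two reactions shown share their class: either one, taken from left to right as drawn, is a 1,3-dipolar cycloaddition of an azomethine imine to an alkene.

Same in both reactions: the left-hand side holds the azomethine imine, with its acetyl group on N8, its methyl group on N5 and its methylene end C9, and beside it an alkene whose C7 carries a methyl group. The one thing to keep apart is the group on the alkene's other carbon, C4: a nitro group in the nitro member, a formyl group in the formyl member. The right-hand side of each reaction is one molecule with a five-membered ring. Going round it: N8, N5, C9, C7, C4, then back to N8. Two new bonds stand there that the left-hand side lacks: C9-C7 forms and N8-C4 forms. C9-N5 drops to a single bond, and C7-C4 drops to a single bond. No bond is gone outright. On the left, N5 has a positive and N8 a negative formal charge; on the right, both are neutral. The changed group sits directly on C4, an atom whose bonds change, on both sides: on the left on a carbon of the double bond, on the right on a ring carbon bonded to N8 and C7.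

Lower means further towards the negative; at 1.0 kcal/mol or less apart, two reaction energies are too close to call; the reaction energies compared are electronic ones, from the single level B3LYP-D3(BJ)/def2-SVP; a reaction energy is, for both members, the difference between the separate, relaxed molecules of the two sides, left-hand side subtracted from right-hand side; structures are not part of the comparison: reactants and products are the gas-phase ones in both media.

In the gas phase the reaction energy of the nitro member is -45.5 kcal/mol and that of the formyl member -43.8 kcal/mol; the two differ by 1.7 kcal/mol, with the nitro member the lower.

The nitro member's reaction energy in a conductor-like polarizable continuum model of acetonitrile amounts to -41.8 kcal/mol, the formyl member's to -38.6 kcal/mol; the two differ by 3.2 kcal/mol, with the nitro member the lower.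

The difference, the formyl member's reaction energy less the nitro member's, is what a formal exchange would cost or give: the formyl member's reaction forwards together with the nitro member's backwards.

The shifts from the gas phase to the conductor-like model of acetonitrile are +3.7 kcal/mol (the nitro member) and +5.2 kcal/mol (the formyl member); the difference between the two changes by 1.5 kcal/mol, from +1.7 kcal/mol to +3.2 kcal/mol.

Within the class (113 counted pairs from 146 reactions), signs aside, the median is 4.2 kcal/mol for a reaction energy's shift and 1.0 kcal/mol for a difference's change, and 1.7 kcal/mol bounds the change in eight pairs out of ten; of 82 pairs with a lower member in the gas phase, that member is still the lower in the conductor-like model of acetonitrile in 71, the other one in 1, and the call is too close in 10; this pair was itself counted.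

If the pair is a new one of this class, carry the difference in the gas phase over unchanged; eight times out of ten the difference in the conductor-like model of acetonitrile lies within 1.7 kcal/mol of that; of the 82 ranked pairs the ranking survives in 71; for a single reaction energy the median shift is 4.2 kcal/mol, two times the difference's 1.0 kcal/mol or more; what is measured is the change of medium, not the error of the continuum model.

In this pair the difference changes by 1.5 kcal/mol, within the rule's 1.7 kcal/mol; in the gas phase as in the conductor-like model of acetonitrile, the lower reaction energy belongs to the nitro member.

How often such an estimate holds was counted on some computed cases of the class; for further cases it may hold less often.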